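An acetyl group and an oxime unit sit on either side of one carbon atom in the step `C[C:2](=O)[C:9](C)(N)/[C:8](C)=[N:4]\O>>C[C:2](=O)[N:4](O)/[C:8](C)=[C:9](/C)N`. This step is classed by the bonds that change in it: a carbon-nitrogen bond forms, a carbon-carbon bond breaks, a carbon-carbon single bond becomes a double bond and a carbon-nitrogen double bond becomes a single bond; the other members are steps that start from one molecule, taken from a public data set and computed anew, that share this pattern. The class takes in which changing bonds share an atom and leaves out all else in a structure; in size the members go up to 10 non-hydrogen atoms. The reactant is an open-chain ketone oxime. C9 is the quaternary carbon between the two groups: it bears a methyl group and an amino group, and it is bonded to the carbonyl carbon C2 and to the oxime carbon C8. C2 carries the carbonyl oxygen and a methyl group. C8 carries a methyl group and is joined to N4 by a double bond. N4 bears the hydroxyl group of the oxime. The four reacting atoms lie along one chain, C2, C9, C8, N4, so C2 and N4 are its two ends, with two atoms between them as drawn. The step links these two ends: N4-C2 forms and C2-C9 breaks. The acetyl group leaves C9 and ends up on N4. C8-C9 rises to a double bond, and N4-C8 drops to a single bond. At the saddle point the reacting atoms form a ring of four atoms. New in the product is a nitrogen that bears three groups by single bonds: N4 holds the acetyl group, the hydroxyl group and C8. C2 is now an amide carbonyl carbon. The new double bond C8-C9 carries a methyl group at each end, with the amino group on C9, an enamine unit. In this class one molecule passes through the saddle point; level, geometries and harmonic frequencies: B3LYP-D3(BJ)/def2-SVP, gas phase; both barriers count from the minimum at the reactant end of the path. Zero-point energy is what a molecule's vibrations keep at absolute zero; a barrier takes in its change from starting point to saddle point. This step's barrier: 52.4 kcal/mol in electronic energy, 49.9 kcal/mol with zero-point energy; the correction is -2.5 kcal/mol. The class is counted over 281 steps: their median correction is -2.1 kcal/mol, and four in five of them fall between -3.2 kcal/mol and -1.4 kcal/mol; the step told here lies inside that range. To estimate a further step of this class, take 2.1 kcal/mol off its electronic barrier and expect to be within 1.1 kcal/mol, as for at least four in five counted steps. 52.4 kcal/mol less 2.1 kcal/mol leaves 50.3 kcal/mol; computed: 49.9 kcal/mol; the gap, 0.4 kcal/mol, lies inside the margin.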